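Which bonds have to be made and broken to get from the left side to the right side of `O=c1o[cH:4][c:7](C(F)(F)F)[cH:6][cH:2]1.C1CC1[C:5]#[CH:9]>>O=C1O[C@@H:4]2[C:7](C(F)(F)F)=[CH:6][C@H:2]1[C:5](C1CC1)=[CH:9]2`?

The step drawn here, read from left to right, is a Diels-Alder reaction of a 2-pyrone with an alkyne.

C2-C5 forms, C4-C9 forms, and no bond breaks. Those are the two new bonds, and the other four changes are changes of bond order in the same step.

Take the pyrone, `O=c1[cH:2][cH:6][c:7](C(F)(F)F)[cH:4]o1`, to begin with. Its ring has six atoms: the carbonyl carbon, the ring oxygen, C4, C7, C6 and C2, in that sequence. C2 stands next to the carbonyl carbon and carries a hydrogen. C4 stands next to the ring oxygen and also carries a hydrogen. C6 carries a hydrogen as well, and C7, the neighbour of C4, carries the trifluoromethyl group. As drawn, the ring holds double bonds at C2-C6 and C7-C4 and a single bond at C6-C7. C2 and C4 are the two ends of that run of four carbons, and they are the atoms of the pyrone that take up the new bonds.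

The alkyne, `[CH:9]#[C:5]C1CC1`, has its triple bond between C5 and C9. C5 carries the cyclopropyl group, a three-membered ring, and C9 carries a hydrogen. The labels pair C5 with C2 and C9 with C4.

Across the step, C2-C6 drops to a single bond, C7-C4 drops to a single bond, C6-C7 rises to a double bond, and C5-C9 drops to a double bond.

The product, `O=C1O[C@H:4]2[CH:9]=[C:5](C3CC3)[C@@H:2]1[CH:6]=[C:7]2C(F)(F)F`, is a bicyclic skeleton with C2 and C4 as its bridgeheads, each bearing a hydrogen. Three bridges link them: the carbonyl carbon with the ring oxygen, the new double bond of C6 and C7, and the new double bond of C5 and C9.

In this class two molecules meet at the saddle point; level, geometries and harmonic frequencies: B3LYP-D3(BJ)/def2-SVP; ideal gases, 298.15 K, 1 atm each; barriers count from the separated molecules.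

The Gibbs free energy of activation is the electronic barrier plus the changes in zero-point energy and thermal enthalpy, plus the entropy term, which is minus the temperature times the change in entropy.

15.8 kcal/mol in electronic energy, 28.7 kcal/mol in free energy: a correction of +12.9 kcal/mol.

The entropy term alone comes to +12.7 kcal/mol: at the saddle point two molecules move as one unit, and free motion has turned into vibration.

157 reactions counted for the class: a median correction of +13.5 kcal/mol, four in five between +12.4 kcal/mol and +14.8 kcal/mol; here it lies inside that range.

Among these reactions a correction of +13.5 kcal/mol brought the electronic barrier to the one in free energy, within a margin of 1.3 kcal/mol, in at least four cases in five.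

Here: 29.3 kcal/mol by the sum, 28.7 kcal/mol by the calculation: 0.6 kcal/mol apart, inside the margin.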